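`C[c:6]1[n:3][n:5][n:2](-c2ccccc2C(F)(F)F)[n:1]1`

Start with what hangs on the atoms that matter: a methyl group sits on C6, a phenyl ring sits on N2, and that phenyl ring carries a trifluoromethyl group on the carbon next to the one bonded to N2. N1, N3 and N5 carry no group at all, only their neighbours in the ring. The reaction as drawn is `C[c:6]1[n:3][n:5][n:2](-c2ccccc2C(F)(F)F)[n:1]1>>C[C:6]#[N+:1][N-:2]c1ccccc1C(F)(F)F.[N:3]#[N:5]`. The step drawn here, read from left to right, is a loss of dinitrogen from a 2,5-disubstituted tetrazole to a nitrile imine.

On the left stands the tetrazole, `C[c:6]1[n:3][n:5][n:2](-c2ccccc2C(F)(F)F)[n:1]1`, a five-membered ring of one carbon and four nitrogens. Walk round it from the carbon and you meet C6, N3, N5, N2, N1 and then C6 again. So the carbon with the methyl group has N1 and N3 on either side of it, and the nitrogen with the phenyl ring has N1 and N5 on either side of it. N3 and N5 are the adjacent pair on the far side of the ring from N1, and they are the atoms that leave.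

On the right stand two molecules where there was one. The small one, `[N:3]#[N:5]`, is dinitrogen, built from N3 and N5. The other, `C[C:6]#[N+:1][N-:2]c1ccccc1C(F)(F)F`, is the nitrile imine, an open chain running from the methyl group through C6, N1 and N2 to the phenyl ring. As drawn it has a triple bond between C6 and N1, a formal positive charge on N1 and a formal negative charge on N2.

Now the bookkeeping. The ring has five bonds, and two of them break: C6-N3 and N2-N5. Those two cuts lift the N3 and N5 pair out of the ring. No new bond appears between atoms that were apart in the tetrazole. The other changes happen in bonds already there: C6-N1 ends up as the triple bond of the nitrile imine, and N5-N3 ends up as the triple bond of dinitrogen. The link between N1 and N2 stays in place and holds the chain together. The methyl group stays on C6, and the phenyl ring with its trifluoromethyl group stays on N2, from one end of the step to the other.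

Energies are electronic, at B3LYP-D3(BJ)/def2-SVP in the gas phase, counted from the minimum at the reactant end of the path; how far a bond has come means the share made of its change in Wiberg bond order between the path's two ends. The barrier comes to 35.0 kcal/mol, the reaction energy to +13.0 kcal/mol. At the saddle point C6-N3 measures 1.76 Å (bond order 0.55) and N2-N5 measures 2.19 Å (bond order 0.30). At the saddle point the two breaking bonds have come 68% of their way on the mean; its class, 215 steps computed alike, has a median of 68%, with eight of ten from 67% to 70%: this step lies at that median. Up to a reaction energy of +18.9 kcal/mol, their median, these steps make up the less uphill half, with saddle points at a median of 68%; the other half at 68%: within a point of each other: in this class the two halves do not part; this step is of the less uphill half. Three classes computed alike, in the order of their median reaction energies, each with that median and with the median of how far the bonds have come at its saddle points: a loss of carbon dioxide from a dioxazolone to an isocyanate (the Lossen type), 206 steps: -46.1 kcal/mol, 45%; a [2+2] cycloaddition of two ketenes to a cyclobutane-1,3-dione, 68 steps: -27.8 kcal/mol, 39%; this step's class, 215 steps: +18.9 kcal/mol, 68%. Eight of ten or more of the steps of this step's class keep within 2 points of its median; allow for as much on a next step of the class.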